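A: The bonds to break and to remake, in the step as drawn, `COC(OC)[C@H:9]1[O:1][C:5](=O)[C:2]1(C)C>>COC(OC)[CH:9]=[C:2](C)C.O=[C:5]=[O:1]`: C2-C5 breaks, C9-O1 breaks, C2-C9 rises to a double bond, and O1-C5 rises to a double bond.

B: Walk me through the reactant. What is drawn there?

A: The reactant `COC(OC)[C@H:9]1[O:1][C:5](=O)[C:2]1(C)C` holds a four-membered ring with one oxygen in it. Going round, C9 is bonded to O1, O1 to C5, C5 to C2, and C2 back to C9. C5 carries the carbonyl oxygen, C2 carries two methyl groups, and C9 carries one hydrogen and the carbon with the two methoxy groups.

B: And what comes apart?

A: With C2-C5 and C9-O1 broken, the ring falls into two fragments. O1 and C5 leave with the carbonyl oxygen as `O=C=O`. C2 and C9 stay in `COC([CH:9]=[C:2](C)C)OC`, with the two methyl groups on C2 and the carbon with the two methoxy groups on C9.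

B: Which bonds are the ones to watch along the path?

A: The two ring bonds that break. C2-C5 joins the carbonyl carbon to the carbon with the two methyl groups, and C9-O1 joins the ring oxygen to the carbon that holds the hydrogen. C2-C9 and O1-C5 stay bonded on the right of the arrow, each as a double bond.

B: What do we call the step?

A: The step drawn here, read from left to right, is a loss of carbon dioxide from a beta-lactone ([2+2] cycloreversion to an alkene).

B: Then the open questions. How high is the transition state, and where on the path does it lie? And do the two bonds that break change together or one after the other?

A: The terms come first. Energies are given in electronic energy at B3LYP-D3(BJ)/def2-SVP in the gas phase, unless something else is named, and a barrier is counted from the minimum at the reactant end of the path. The bond orders are of Wiberg's kind, in the IAO basis and the charges are IAO charges.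

B: Take the ring at the first point we have. What do the two breaking bonds look like there?

A: In the ring, 4% into the stretch of the path in which the bonds change, the electronic energy at B3LYP-D3(BJ)/def2-SVP in the gas phase stands at 11.9 kcal/mol above the minimum at the reactant end of the path; C2-C5 is 1.53 Å long (bond order 0.90), C9-O1 is 1.70 Å long (0.80).

B: Now the top of the path. What height does the calculation find?

A: The transition state carries a barrier of 39.8 kcal/mol in electronic energy above the minimum at the reactant end of the path at B3LYP-D3(BJ)/def2-SVP in the gas phase. Beside it stands a barrier of 45.0 kcal/mol in electronic energy above the minimum at the reactant end of the path at ωB97M-V/def2-TZVP//B3LYP-D3(BJ)/def2-SVP in the gas phase.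

B: And its place on the path?

A: The transition state lies at 55% of the stretch of the path in which the bonds change. Judged by how far the bond changes have come, the transition state is central.

B: Does the path break up into stages?

A: The path has a single stage.

B: Now the two breaking bonds against each other. Which one has come further at the saddle point?

A: At the transition state, C2-C5 is less advanced than C9-O1. Bond by bond, C9-O1 is half changed at 41% of the stretch of the path in which the bonds change, and C2-C5 is half changed at 58% of that stretch.

B: Last, the final point of that stretch. What remains there between the ring atoms?

A: Between those atoms, 100% into the stretch of the path in which the bonds change, the electronic energy at B3LYP-D3(BJ)/def2-SVP in the gas phase stands at 12.1 kcal/mol above the minimum at the reactant end of the path; C2-C5 is 2.26 Å long (bond order 0.08), C9-O1 is 2.37 Å long (0.02). The point at 100% of that stretch is not the path's end: its energy stands 27.7 kcal/mol above the minimum at the product end of the path. The step carries a reaction energy of -15.6 kcal/mol in electronic energy between the minima at the two ends of the path at B3LYP-D3(BJ)/def2-SVP in the gas phase.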